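`C[C:8](O)=[O:5].[H]/N=[CH:6]/[NH:4]C`

Start with the bonds to be made and broken, at the labelled atoms N4, C6, C8 and O5 of this reaction: `C[C:8](O)=[O:5].[H]/N=[CH:6]/[NH:4]C>>[H]/N=[CH:6]/[O:5][C:8](C)(O)[NH:4]C`. A carbon-nitrogen bond forms, a carbon-oxygen bond forms, a carbon-nitrogen bond breaks and a carbon-oxygen double bond becomes a single bond: this pattern the step shares with the other members of its class, steps that start from two molecules, all from a public data set, all recomputed at one level. The class takes in which changing bonds share an atom and leaves out all else in a structure; in size the members go up to 10 non-hydrogen atoms.

What are the two molecules you begin with? One is acetic acid: its carboxyl carbon C8 bears a methyl group, a hydroxyl group and the doubly bonded O5. The other is a formamidine. Its carbon C6 bears one hydrogen, a double bond to a nitrogen that carries only a hydrogen, and a single bond to N4. N4 in turn carries a hydrogen and a methyl group.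

Which bonds change, and between which atoms? N4-C8 forms, joining the formamidine's methyl-bearing nitrogen to the carboxyl carbon. C6-O5 forms, joining the formamidine's carbon to the doubly bonded oxygen of the acid. N4-C6 breaks, and C8-O5 drops to a single bond. Where does that leave the reacting atoms at the saddle point? There N4, C8, O5 and C6 form a ring of four atoms.

And what is new in the product? C8 now bears four single bonds: to its methyl group, its hydroxyl group, O5 and N4. O5 links C8 to C6, and N4 bears C8, a hydrogen and the methyl group.

Both barriers count from the separated molecules, at B3LYP-D3(BJ)/def2-SVP, with geometries and harmonic frequencies of that level, as ideal gases at 298.15 K and 1 atm each; in this class two molecules meet at the saddle point. A Gibbs free energy of activation adds to the electronic barrier the changes in zero-point energy, thermal enthalpy and, times minus the temperature, entropy. +14.9 kcal/mol: that is the correction of this step, whose barrier is 50.6 kcal/mol in electronic energy and 65.5 kcal/mol in free energy. Two molecules become one unit at the saddle point, so free motion turns into vibration: the entropy term alone comes to +14.8 kcal/mol. In the 120 steps counted for this class the median correction is +14.0 kcal/mol, four in five from +11.8 kcal/mol to +15.4 kcal/mol; this step's correction lies inside that range. For a further step of the class: its electronic barrier plus 14.0 kcal/mol, margin 2.2 kcal/mol: enough in at least four of five counted steps. Checked on this step itself: 64.6 kcal/mol from the rule, 65.5 kcal/mol from the calculation, a distance of 0.9 kcal/mol, inside the margin.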